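`CO[CH:1]=[C:6]=O.CC[C:8](C)=[C:2]=O>>CC[C@@:8]1(C)[C:6](=O)[C@H:1](OC)[C:2]1=O`

`CO[CH:1]=[C:6]=O.C[C:8](F)=[C:2]=O>>CO[C@@H:1]1[C:6](=O)[C@@:8](C)(F)[C:2]1=O`

The pair shown is made of two reactions of a single class: from left to right as drawn, a [2+2] cycloaddition of two ketenes to a cyclobutane-1,3-dione each time.

The single change between the two structures is the group on C8: an ethyl group in the ethyl member, a fluorine atom in the fluoro member. On the left-hand side, each member has two separate molecules. One is shared by both members: a ketene whose C1 carries a methoxy group and a hydrogen and is doubly bonded to C6, the carbon that bears the ketene oxygen. The other is a ketene in which C8 is doubly bonded to C2, the carbon that bears the oxygen of this partner; C8 also carries a methyl group beside the group that varies. On the right-hand side, each member has one molecule, a four-membered ring running C1, C2, C8, C6, with a carbonyl oxygen on C2 and another on C6. C1-C2 and C6-C8 are the new bonds of the right-hand side. C1-C6 drops to a single bond, and C8-C2 drops to a single bond. The varied group stands directly on C8, an atom whose bonds change, on both sides: on the left-hand side C8 is a ketene carbon, and on the right-hand side it is the ring carbon bonded to C2 and C6.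

Lower means further towards the negative; at 1.0 kcal/mol or less apart, two reaction energies are too close to call; right-hand side less left-hand side, taken between the separate, relaxed molecules of the two sides: that is either member's reaction energy; the reaction energies compared come from the single level B3LYP-D3(BJ)/def2-SVP, for the gas phase; the same structures, optimised at B3LYP-D3(BJ)/def2-SVP, are used for both kinds of energy, and the harmonic frequencies come from that level; each free energy is that of ideal gases at 1 atm and 298.15 K; both reactions join two molecules into one; the entropy lost with the free motion of two molecules enters only the free energy, with a plus sign. For the reaction energy in electronic energy the calculation returns -36.6 kcal/mol for the ethyl member and -42.8 kcal/mol for the fluoro member; the difference comes to 6.2 kcal/mol, and the lower value belongs to the fluoro member. The ethyl member's reaction energy in free energy amounts to -19.7 kcal/mol, the fluoro member's to -26.4 kcal/mol: a difference of 6.7 kcal/mol, and the fluoro member lies lower. On paper, the fluoro member's reaction forwards and the ethyl member's backwards add up to an exchange, whose energy is the fluoro member's reaction energy less the ethyl member's. As the kind of energy changes, the ethyl member's reaction energy shifts by +16.9 kcal/mol, the fluoro member's by +16.4 kcal/mol; with its sign, the difference is -6.2 kcal/mol before and -6.7 kcal/mol after the change, 0.5 kcal/mol apart. The count for this class covers 31 pairs built from 32 reactions: signs aside, the median is 16.9 kcal/mol for a reaction energy's shift and 0.5 kcal/mol for a difference's change, and 0.8 kcal/mol bounds the change in eight pairs out of ten; for the 25 pairs that can be ranked in electronic energy, the ranking in free energy is the same in 24, reversed in none and too close to call in 1; this pair is part of that count. If the pair is a new one of this class, take the difference in free energy to be its value in electronic energy: within 0.8 kcal/mol of that value eight times out of ten; of the 25 ranked pairs the ranking survives in 24; the 0.5 kcal/mol of a difference compares with 16.9 kcal/mol for a reaction energy on its own: at least double; agreement between the two settings is counted; the accuracy of the harmonic treatment is a separate matter. Carried over unchanged, this pair's difference would be off by 0.5 kcal/mol, within the 0.8 kcal/mol allowed; the ranking is the same both times: the fluoro member lies lower in electronic energy and in free energy.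

How often such an estimate holds was counted on some computed cases of the class; for further cases it may hold less often.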